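In `C[N:2]1[CH2:1][C@@:4](C)(c2ccc([N+](=O)[O-])cc2)[C:3]1=O`, C4 bears a methyl group and a para-nitrophenyl group, carries no hydrogen and is a stereocentre. The nitro group stands on the benzene ring at the carbon opposite the one joined to C4. Next to C4 stands C3, a carbonyl carbon, which is bonded to N2 in a ring amide. N2 bears a methyl group, and C1, a methylene carbon, links N2 back to C4. The ring of this drawn molecule has four atoms.

What is drawn to happen to this ring? The reaction as drawn is `C[N:2]1[CH2:1][C@@:4](C)(c2ccc([N+](=O)[O-])cc2)[C:3]1=O>>C[N:2]=[C:3]=O.C[C:4](c1ccc([N+](=O)[O-])cc1)=[CH2:1]`.

As drawn, from left to right, this step is a [2+2] cycloreversion of a beta-lactam to an alkene and an isocyanate.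

Which bonds are lost? C4-C3 breaks and C1-N2 breaks. These two bonds of the ring share no atom, and their loss leaves two separate molecules, one holding C1 and C4, the other holding N2 and C3.

What is new in each molecule? In `[CH2:1]=[C:4](C)c1ccc([N+](=O)[O-])cc1`, C1-C4 rises to a double bond. C4 now bears that double bond, the methyl group and the para-nitrophenyl group, and it is a stereocentre no longer, while C1 is a terminal methylene carbon.

In `C[N:2]=[C:3]=O`, N2-C3 rises to a double bond. C3 now bears two double bonds, one to N2 and one to its oxygen, and N2 is bonded to C3 and its methyl group alone.

Measured from the reactant at its lowest located minimum, the two barriers share one level, B3LYP-D3(BJ)/def2-SVP, which also gave geometries and harmonic frequencies; the gas counts as ideal, 1 atm, 298.15 K; in this class one molecule passes through the saddle point. A Gibbs free energy of activation adds to the electronic barrier the changes in zero-point energy, thermal enthalpy and, times minus the temperature, entropy. This step's barrier goes from 56.4 kcal/mol in electronic energy to 52.7 kcal/mol in free energy: by -3.7 kcal/mol. -1.1 kcal/mol is the entropy term by itself: translation and nearly all rotation of the single molecule carry through to the saddle point unchanged. 46 of this class's steps give a median correction of -3.9 kcal/mol; their middle four fifths span -4.8 kcal/mol to -2.3 kcal/mol; the step told here lies inside that range. On a further step of the class take 3.9 kcal/mol off the electronic barrier and keep a margin of 1.6 kcal/mol: that held in at least four of five counted steps. What the median correction gives here, 52.5 kcal/mol, misses the computed 52.7 kcal/mol by 0.2 kcal/mol: inside the margin.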